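Look at the groups around the reacting atoms in this drawing: `CO[C:7](=[O:2])[N-:5][N+:6]#[C:1]c1cccc(C(F)(F)F)c1>>CO[c:7]1[o:2][c:1](-c2cccc(C(F)(F)F)c2)[n:6][n:5]1`. As drawn, from left to right, this step is a ring closure of an N-acyl nitrile imine to a 1,3,4-oxadiazole. The ring closes through the carbonyl oxygen of the alkoxycarbonyl group on nitrogen, not through that group's alkoxy oxygen.

Which group sits on C1? You find a phenyl ring there, with a trifluoromethyl group at its meta position, and C1 is the carbon of a triple bond to N6. What about the other end of the molecule? The carbonyl carbon C7 bears a methoxy group, and O2 is the oxygen double-bonded to C7. Now take the left side as a whole. It is an open chain, and it carries two formal charges on neighbouring nitrogens: minus on N5, plus on N6. Follow the chain from C1 through N6 and N5 to C7 and on to O2, and you see that C1 and O2 are its two ends.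

And the right side? It is a neutral molecule, with no formal charge on any atom. It holds a five-membered ring with one oxygen, two nitrogens and two carbons. Which bond is new? One bond forms: C1-O2 closes the ring, joining the two ends of the chain. Which bond is gone? The drawing has none that breaks. Write the ring with alternating double bonds and read off what each remaining bond has become: C7-O2 drops to a single bond, N5-C7 rises to a double bond, and C1-N6, triple on the left, stands as a double bond on the right.

A reaction energy here is the product side's energy less the reactant side's, taken between the reactant and the product, each at its lowest located minimum; the level is B3LYP-D3(BJ)/def2-SVP in the gas phase, for geometries and harmonic frequencies too; in this class one molecule becomes another; free energies are for ideal gases at 298.15 K, each species at 1 atm. For this step the calculation gives a reaction energy of -25.0 kcal/mol in electronic energy and of -21.7 kcal/mol in free energy: its correction is +3.3 kcal/mol. Zero-point energy and thermal enthalpy give +0.8 kcal/mol of the correction, the entropy term +2.5 kcal/mol. Over all 14,077 computed steps in which one molecule becomes another, whatever their class, none larger than 26 non-hydrogen atoms, the median correction is 0.0 kcal/mol, four in five from -1.7 kcal/mol to +2.8 kcal/mol; for any such step of a class not counted here the electronic reaction energy stands as the estimate; margin 2.8 kcal/mol. +3.7 kcal/mol is the median correction of 134 counted steps of this one class; four in five of them lie from +3.3 kcal/mol to +4.4 kcal/mol; this step's own correction lies at the lower end of that range. For a further step of the class: add 3.7 kcal/mol to its electronic reaction energy to obtain the one in free energy; margin 0.7 kcal/mol, that range's farthest reach from its median; a margin here is on the correction alone, not on the reaction energy's own accuracy. This step by the coarser rule: -25.0 kcal/mol unchanged, against -21.7 kcal/mol from the calculation, a gap of 3.3 kcal/mol, outside that rule's margin of 2.8 kcal/mol. By the class's rule the estimate is -25.0 kcal/mol plus 3.7 kcal/mol, or -21.3 kcal/mol: a gap of 0.4 kcal/mol to the computed -21.7 kcal/mol, inside that rule's margin of 0.7 kcal/mol; of the two the class's rule lands nearer. This step's electronic reaction energy is better taken from ωB97M-V/def2-TZVP, which on the same geometries gives -35.1 kcal/mol.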